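`O[CH:5]1C[N:6]1[NH2:9].[O:3]=[CH2:1]`

Look at the two structures with me, as the forecaster saw them. The forecaster pictured a closed loop of reacting atoms in which every change would happen in a single pass. What must change? You can read it off the drawing. The ring bond C5-N6 breaks. The bond C5-C1 forms. The bond N9-H9 breaks, and O3-H9 forms. The product is an open chain, drawn with a double bond between the two nitrogen atoms.

How high would the barrier be? The forecaster reasoned that opening the small ring and making the nitrogen-nitrogen double bond would push the step forward. It reasoned that cleaving a carbon-nitrogen single bond with carbon as the negative end would cost energy, and that the hydroxyl group on C5 would do little to help. The forecaster thought that giving up the carbonyl double bond would cost something too. It argued that the carbonyl partner should be as reactive as such a partner can be. The forecaster concluded that the barrier should lie where cyclic transition states with cleavage of a single bond usually lie, and that the opening of the ring would take a little off.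

And the geometry? The forecaster expected the new carbon-carbon bond to be only partly made at the saddle point. It expected the migrating hydrogen to sit roughly midway between nitrogen and oxygen. Weighing partial bond making against ring cleavage, the forecaster judged that the transition state would be central.

Now to the calculation. You need names for the two molecules: partner A is `[NH2:9][N:6]1C[CH:5]1O`, which bears C5, N6, H9 and N9, and partner B is `[CH2:1]=[O:3]`, which bears C1 and O3. At the saddle point the reacting atoms form a ring of six atoms, and the optimised structure has a single imaginary frequency of 709i cm-1. Which motion carries that mode? In the calculation, of the stretching of the four forming and breaking bonds in the imaginary mode, O3-H9 makes up 71%, and of the stretching of the four forming and breaking bonds in the imaginary mode, N9-H9 makes up 21%.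

Start with the carbon-carbon contact. The saddle point shows C5-C1 measuring 2.18 Å at the transition state, against C5-C1 measuring 1.53 Å at the product end of the path. On this distance, the blind forecast of 2.25 Å for C5-C1 at the transition state came out 0.07 Å too long, which counts as a hit.

Where does the hydrogen sit? The computed geometry has O3-H9 measuring 1.40 Å and N9-H9 measuring 1.13 Å. The forecast of 1.35 Å for O3-H9 came out 0.05 Å too short, which counts as a hit. The ring bond completes the set of four, with C5-N6 measuring 2.12 Å; its starting value is C5-N6 measuring 1.44 Å at the reactant end of the path.

How far has each bond come? You need a convention before you read that: charges are IAO charges and bond orders are Wiberg bond orders in the IAO basis, at B3LYP-D3(BJ)/def2-SVP. For the ring bond, C5-N6 has made 71% of its change in bond order at the transition state, while C5-C1 has made 43% of its change in bond order. For the two bonds to hydrogen, N9-H9 has made 30% of its change in bond order, and O3-H9 has made 28% of its change in bond order. Over the whole set, the four forming and breaking bonds have made 43% of their change in bond order on average. As to the place of the saddle point on the path, the blind forecast that the transition state would be central holds: the saddle point is central.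

What passes between the two molecules? By the charges, partner A has given up 0.25 e of charge at the transition state. On the orbital side, the gap from the HOMO of partner A to the LUMO of partner B at B3LYP-D3(BJ)/def2-SVP, 5.2 eV, is smaller than the gap from the HOMO of partner B to the LUMO of partner A at B3LYP-D3(BJ)/def2-SVP, 8.8 eV.

That leaves the energy, and a second convention: energies are given in electronic energy at ωB97M-V/def2-TZVP//B3LYP-D3(BJ)/def2-SVP in the gas phase, unless something else is named, and a barrier is counted from the separated molecules. What does it cost to bend each molecule into shape? Here the electronic distortion energy of partner A at B3LYP-D3(BJ)/def2-SVP in the gas phase, 48.7 kcal/mol, is larger than that of partner B, 10.8 kcal/mol. The decomposition closes in this way: the 48.7 kcal/mol of electronic energy to distort partner A, the 10.8 kcal/mol of electronic energy to distort partner B and the electronic interaction energy of -33.8 kcal/mol between them add up to the barrier of 25.7 kcal/mol in electronic energy above the separated molecules at B3LYP-D3(BJ)/def2-SVP in the gas phase. With the energy refined on the same geometry, you arrive at a barrier in electronic energy above the separated molecules at ωB97M-V/def2-TZVP//B3LYP-D3(BJ)/def2-SVP in the gas phase that comes to 39.2 kcal/mol. For this height, the blind forecast of 34.0 kcal/mol for the barrier in electronic energy above the separated molecules at ωB97M-V/def2-TZVP//B3LYP-D3(BJ)/def2-SVP in the gas phase came out 5.2 kcal/mol too low.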